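`N#C[C:9]1=[C:8](c2cc(F)cc(F)c2)[C@@H:7]2O[C@H:4]1[CH:5]=[CH:2]2`

Bonds first: keep your eye on C7-C8 and C4-C9 as you read this drawing, `N#C[C:9]1=[C:8](c2cc(F)cc(F)c2)[C@@H:7]2O[C@H:4]1[CH:5]=[CH:2]2>>N#C[C:9]#[C:8]c1cc(F)cc(F)c1.o1[cH:7][cH:2][cH:5][cH:4]1`. The step drawn here, read from left to right, is a retro-Diels-Alder loss of an alkyne from a 7-oxanorbornadiene to a furan. Which bonds have to be made, and which broken? Two bonds break, C7-C8 and C4-C9, and no pair of atoms that stood apart in the reactant ends up newly bonded. Now, what is the reactant? It is a bicycle with two bridgehead carbons, C7 and C4, each bearing one hydrogen. Three bridges run between them: the ring oxygen, the pair C2 and C5 joined by a double bond, and the pair C8 and C9, also joined by a double bond. C7 is bonded to C2 and C8, and C4 is bonded to C5 and C9. The carbocycle through C7, C8, C9, C4, C5 and C2 has six members, and each of the two rings through the oxygen has five. What sits on the reacting atoms? C9 carries the cyano group, and C8 carries a phenyl ring with fluorine on both meta positions. C2 and C5 carry one hydrogen each. And what do you get? You get two molecules. C9-C8 rises to a triple bond, which gives an alkyne with the cyano group on C9 and the fluorinated phenyl ring on C8. C7-C2 and C5-C4 each rise to a double bond and C2-C5 drops to a single bond, so the five-membered ring of C7, C2, C5, C4 and the oxygen is now a furan. Geometries from B3LYP-D3(BJ)/def2-SVP; on them electronic energies in the gas phase, barriers from the reactant at its lowest located minimum. +4.3 kcal/mol: by so much this step's barrier moves from M06-2X/def2-TZVP, 35.5 kcal/mol, to ωB97M-V/def2-TZVP, 39.8 kcal/mol. For that change the class's median is +3.8 kcal/mol over 153 steps computed alike; eight of ten lie between +3.4 kcal/mol and +4.3 kcal/mol; this step lies at the upper edge of that span. Add the class's median to a barrier at M06-2X/def2-TZVP: in eight of ten or more of these steps the sum lay within 0.5 kcal/mol of the barrier at ωB97M-V/def2-TZVP; on a next step of the class allow for as much. For this step too the sum came within the allowance: 39.3 kcal/mol, 0.5 kcal/mol from its barrier at ωB97M-V/def2-TZVP.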